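`C=[C:6]([N:8]=[C:1](N)N)[N:2](C)C`

The bonds to make and break lie between N2, C1 and C6, and you read them off this reaction: `C=[C:6]([N:8]=[C:1](N)N)[N:2](C)C>>C=[C:6]=[N:8][C:1](N)(N)[N:2](C)C`. What changes in this step is this: a carbon-nitrogen bond forms, a carbon-nitrogen bond breaks, a carbon-nitrogen single bond becomes a double bond and a carbon-nitrogen double bond becomes a single bond; the class of this step holds steps that start from one molecule, taken from a public data set and computed anew, that share one pattern of such changes with it. Membership goes by the changing bonds and by which of them share an atom, not by what else the molecule bears; the largest member has 10 non-hydrogen atoms.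

What are you looking at on the left? One open-chain molecule, a guanidine: C1 carries two amino groups and a double bond to N8. N8 has no hydrogen, and its other neighbour is C6. C6 is the inner carbon of an alkene with a methylene end, and it also carries N2, the nitrogen of a dimethylamino group. You have four reacting atoms to keep in view: N2, C1, N8 and C6. Which bonds change? N2-C1 forms and N2-C6 breaks, which hands the dimethylamino group from C6 to C1. C1-N8 drops to a single bond, and C6-N8 rises to a double bond. At the saddle point the reacting atoms form a ring of four atoms. Is there a ring in either drawn molecule? No, both are open chains. What is new on the right? A ketenimine: C6 now bears two double bonds, one to the methylene carbon and one to N8, and C1 is a saturated carbon carrying four nitrogens.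

On geometries from B3LYP-D3(BJ)/def2-SVP throughout: electronic energies in the gas phase, with barriers from the minimum at the reactant end of the path. The barrier of this step: 57.1 kcal/mol at M06-2X/def2-TZVP; 55.4 kcal/mol at ωB97M-V/def2-TZVP; the move, -1.7 kcal/mol. In its class, 116 steps computed alike, the same change comes to -1.6 kcal/mol in the median and to between -2.4 kcal/mol and -0.6 kcal/mol in eight of ten: this step lies inside that span. The barrier at ωB97M-V/def2-TZVP of a next step computed alike is estimated by its barrier at M06-2X/def2-TZVP with the class's median added, give or take 1.0 kcal/mol: in the class itself that held for eight of ten or more of the steps. This step itself: 57.1 kcal/mol at M06-2X/def2-TZVP against 55.4 kcal/mol at ωB97M-V/def2-TZVP, 1.7 kcal/mol apart; with the median added 55.5 kcal/mol, 0.1 kcal/mol apart: within the allowance. The 116 steps counted include this step.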